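Let us begin with what the forecaster can see and what it cannot. It has the structures, the bonds that change, the level, the medium and the question on the board, and it has no number from the calculation. We write up the step as it was given: `CS[C:1]([O:3][C@@H:8](C(F)(F)F)[CH2:9]C)=[S:2]>>C/[CH:9]=[CH:8]\C(F)(F)F.CS[C:1](=[O:3])[SH:2]`. As drawn, from left to right, this step is a Chugaev elimination.

Let us read the drawing slowly. C8 carries the trifluoromethyl group and O3. Its neighbour C9 carries a methyl group and H9. O3 is joined to C1, and C1 is double-bonded to S2 and also holds a sulfur that bears a methyl group. The drawing asks for three changes: H9-C9 breaks, C8-O3 breaks, and H9-S2 forms. Alongside them, C9-C8 rises to a double bond, O3-C1 rises to a double bond, and C1-S2 drops to a single bond.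

Now we follow the forecaster. The forecaster reasoned that S2 would reach over to H9 through a ring of six atoms, while C8-O3 would lengthen and break. The forecaster argued that the electron-withdrawing trifluoromethyl group on C8 would resist positive character on that carbon. It reasoned that the hydrogen transfer would therefore be pushed forward and that C9 would become more carbanion-like. The forecaster thought that the route to the cis alkene would force the methyl group and the trifluoromethyl group to eclipse. Both effects should push the barrier above that of an unsubstituted case. For the hydrogen, the forecaster expected the breaking bond to C9 to be stretched well beyond its normal length. It thought that the forming bond to S2 would still be somewhat longer than in the product. The hydrogen transfer should be slightly advanced in progress, to the forecaster, because of the same trifluoromethyl group. The forecaster judged the transition state as a whole to be central, neither clearly early nor clearly late.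

Now we go to the calculation, and we begin at the carbon that gives up the hydrogen. The optimised reactant has an H9-C9 distance of 1.10 Å at the reactant end of the path, and the saddle point carries an H9-C9 distance of 1.25 Å at the transition state. The forecast of 1.44 Å for H9-C9 came out 0.19 Å too long.

We cross over to the sulfur that receives it. Here the calculation gives an H9-S2 distance of 1.35 Å at the product end of the path and an H9-S2 distance of 1.78 Å at the transition state. The forecast of 1.58 Å for H9-S2 came out 0.20 Å too short.

At the carbon-oxygen bond we find a C8-O3 distance of 1.43 Å at the reactant end of the path and a C8-O3 distance of 2.02 Å at the transition state.

Distances alone leave open how far each bond has come, so we need a common scale. For that, by bond order is meant the Wiberg bond order in the IAO basis, by charge the IAO charge, at B3LYP-D3(BJ)/def2-SVP. At the saddle point we read an H9-S2 bond order of 0.33 at the transition state, an H9-C9 bond order of 0.56 and a C8-O3 bond order of 0.34. Around the ring stand a C9-C8 bond order of 1.32, an O3-C1 bond order of 1.48 and a C1-S2 bond order of 1.30. The bond order of C8-O3 at the transition state, 0.34, is smaller than that of H9-C9, 0.56.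

Let us turn those orders into progress. H9-S2 stands at 34% of its change in bond order at the transition state, H9-C9 stands at 40% of its change in bond order, and C8-O3 stands at 63% of its change in bond order. C8-O3 is further along than H9-C9 at the transition state. The hydrogen transfer lags, so the forecaster's guess that it would be slightly advanced in progress does not hold.

What moves as the molecule crosses the saddle? The structure has a single imaginary frequency of 582i cm-1. H9-S2 makes up 49% of the stretching of the three forming and breaking bonds in the imaginary mode, H9-C9 makes up 37% of the stretching of the three forming and breaking bonds in the imaginary mode, and C8-O3 makes up 13% of the stretching of the three forming and breaking bonds in the imaginary mode. The ring also shows an angle H9-C9-C8-O3 of 14° at the transition state.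

Taking the ring as a whole, the three forming and breaking bonds have made 45% of their change in bond order on average at the transition state, and the structure has a synchronicity of 0.81 at the transition state. As for its place along the path, the blind forecast that the transition state would be central holds: the saddle point is central.

That leaves the energy, which we have kept for the end of the board. Energies are given in electronic energy with zero-point energy at ωB97M-V/def2-TZVP//B3LYP-D3(BJ)/def2-SVP in the gas phase, unless something else is named, and a barrier is counted from the minimum at the reactant end of the path. The step comes with a reaction energy in electronic energy with zero-point energy between the minima at the two ends of the path at ωB97M-V/def2-TZVP//B3LYP-D3(BJ)/def2-SVP in the gas phase that comes to 3.0 kcal/mol. The calculation puts the step at a 42.8 kcal/mol barrier in electronic energy with zero-point energy above the minimum at the reactant end of the path at ωB97M-V/def2-TZVP//B3LYP-D3(BJ)/def2-SVP in the gas phase. The blind forecast of 36.0 kcal/mol for the barrier in electronic energy with zero-point energy above the minimum at the reactant end of the path at ωB97M-V/def2-TZVP//B3LYP-D3(BJ)/def2-SVP in the gas phase came out 6.8 kcal/mol too low.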